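Start with what hangs on the reacting atoms. The reaction as drawn is `COC(=O)[CH:8]=[N+:5]=[N-:9].CN(C)[CH:2]=[CH2:7]>>COC(=O)[C@H:8]1[N:5]=[N:9][CH2:7][C@@H:2]1N(C)C`. In the ester partner, C8 carries a methyl ester group and one hydrogen, and a double bond ties it to N5, which is tied by a second double bond to the end nitrogen, N9. N5 bears a formal plus charge and N9 a formal minus charge. In the amine partner, C2 carries a dimethylamino group and one hydrogen, and its double bond runs to C7, a methylene end with two hydrogens.

So one partner offers a chain of three atoms, C8, N5 and N9, and the other offers a pair, C2 and C7. Adding the two ends of the chain across the pair closes a ring of five atoms, and that is the product, `COC(=O)[C@H:8]1[N:5]=[N:9][CH2:7][C@@H:2]1N(C)C`. Reading round the ring gives C8, N5, N9, C7 and C2, with C2 joined back to C8. C8 is now bonded to C2, the carbon with the dimethylamino group, and N9 is bonded to C7, the methylene end. Two bonds form in this step: C8-C2 and N9-C7. C8-N5 drops to a single bond, and C2-C7 drops to a single bond. N5-N9 is drawn as a double bond on both sides of the arrow, and both formal charges are gone from the product.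

No hydrogen moves: C8 and C2 keep one each, and C7 keeps its two. The ester group and the dimethylamino group stay on their carbons and end up on neighbouring ring atoms. At the saddle point of this step the reacting atoms form a ring of five atoms, and the ester carbonyl group is s-trans to the reacting C8-N5 double bond. How high is that saddle point?

No structure was relaxed in a solvent: each number there rests on single points at the gas-phase geometries and is set against the gas phase; energies are electronic, at B3LYP-D3(BJ)/def2-SVP, the barrier counted from the complex of the two partners; 0.5 kcal/mol or less counts as about the same. For this step the calculation gives a barrier of 23.1 kcal/mol in the gas phase. Acetonitrile lowers the barrier by 1.3 kcal/mol in the conductor-like model and lowers it by 1.9 kcal/mol in SMD. Toluene lowers the barrier by 0.7 kcal/mol in the conductor-like model and lowers it by 1.2 kcal/mol in SMD. In the conductor-like model the barrier comes out 0.6 kcal/mol lower in acetonitrile than in toluene. The charges are IAO charges. The labelled atoms are C8, N5 and N9 of the ester partner and C2 and C7 of the amine partner, and at them C8-C2 and N9-C7 form while C8-N5 and C2-C7 drop to single bonds. At the transition state the labelled atoms bear 0.35 e less charge, signs aside, than at the reactant end of the path. Take 100 steps computed alike whose labelled atoms bear over 0.10 e less charge, signs aside, at the transition state: acetonitrile in the conductor-like model lowers the barrier in 31 of them, leaves it about the same in 35 and raises it in 34; this step is among the 31 with the lower barrier; in SMD acetonitrile lowers this step's barrier.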